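`c1cncc(-[n:7]2[n:5][cH:1][n:3][n:9]2)c1>>c1cncc([N-:7][N+:5]#[CH:1])c1.[N:3]#[N:9]`

`CC(C)(C)[n:7]1[n:5][cH:1][n:3][n:9]1>>CC(C)(C)[N-:7][N+:5]#[CH:1].[N:3]#[N:9]`

The pair shown is made of two reactions of a single class: each time, from left to right as drawn, a loss of dinitrogen from a 2-substituted tetrazole to a nitrile imine.

Both members share one ring and one small product molecule. The left-hand side of each is a single molecule, a five-membered tetrazole ring running N7, N5, C1, N3, N9 and back to N7, with a hydrogen on C1. The right-hand side of each holds two molecules: dinitrogen, made of N3 and N9, and an open nitrile imine chain of N7, N5 and C1, with a formal negative charge on N7 and a formal positive charge on N5. Two ring bonds are gone on the right-hand side: C1-N3 breaks, and N7-N9 breaks. New on that side are the triple bond drawn for C1-N5 and the triple bond drawn for N9-N3. The one group that is changed is the substituent on N7: the 3-pyridyl member carries a 3-pyridyl group there, bonded through a ring carbon, and the tert-butyl member a tert-butyl group, bonded through its central carbon. On the left-hand side that group sits directly on N7, an atom whose bond to N9 is gone on the right. On the right-hand side it sits on N7 again, the negatively charged end of the chain.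

The four numbers rest on the structures optimised at B3LYP-D3(BJ)/def2-SVP, on which the harmonic frequencies are computed at the same level; the four reaction energies are computed at B3LYP-D3(BJ)/def2-SVP for the gas phase; for both members the reaction energy is taken between the separate, relaxed molecules of the two sides, right-hand side less left-hand side; reaction energies are ranked with their signs, the more negative being the lower, and not ranked at 1.0 kcal/mol or less apart; each free energy is that of ideal gases at 1 atm and 298.15 K; both reactions split one molecule into two; the entropy gained with the new free motion enters only the free energy, with a minus sign. In electronic energy the 3-pyridyl member shows a reaction energy of 20.4 kcal/mol, the tert-butyl member one of 26.6 kcal/mol: the 3-pyridyl member is lower in reaction energy by 6.2 kcal/mol. The reaction energies in free energy are 4.2 kcal/mol (the 3-pyridyl member) and 10.1 kcal/mol (the tert-butyl member); the two differ by 5.9 kcal/mol, with the 3-pyridyl member the lower. On paper, the tert-butyl member's reaction forwards and the 3-pyridyl member's backwards add up to an exchange, whose energy is the tert-butyl member's reaction energy less the 3-pyridyl member's. The 3-pyridyl member's reaction energy shifts by -16.2 kcal/mol between electronic energy and free energy; the tert-butyl member's shifts by -16.5 kcal/mol; the difference reads +6.2 kcal/mol in electronic energy and +5.9 kcal/mol in free energy and so changes by 0.3 kcal/mol. From 46 reactions of this class 46 pairs were formed and counted: a pair's difference changes by a median of 0.3 kcal/mol, against 16.2 kcal/mol for a reaction energy alone, both as sizes; in eight pairs out of ten the change is 0.9 kcal/mol or less; a lower member is named in electronic energy in 29 pairs; in free energy that member stays lower in 23, gives way in none, and the call is too close in 6; this pair was itself counted for the class. In the case of one more pair from this class, carry the difference in electronic energy over unchanged; eight times out of ten the difference in free energy lies within 0.9 kcal/mol of that; of the 29 ranked pairs the ranking survives in 23; a difference changes by 0.3 kcal/mol in the median, a reaction energy on its own shifts by 16.2 kcal/mol: at least twice as much; the counts compare one setting with the other and give no verdict on the harmonic treatment. In this pair the difference changes by 0.3 kcal/mol, within the rule's 0.9 kcal/mol; the 3-pyridyl member stays the lower member, in electronic energy and in free energy.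

How often such an estimate holds was counted on some computed cases of the class; for further cases it may hold less often.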